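To get from left to right in `Cl[C:8]1=[CH:3]C[CH:4]=[CH:5]1.COC(=O)[C:6](OC(C)=O)=[CH2:9]>>COC(=O)[C@:6]1(OC(C)=O)[C@H:4]2C[C@H:3]([C:8](Cl)=[CH:5]2)[CH2:9]1`, two new bonds have to be made, C3-C9 and C4-C6. No bond has to break. C3-C8, C5-C4 and C9-C6 each drop to a single bond, and C8-C5 rises to a double bond. The step drawn here, read from left to right, is a Diels-Alder reaction.

Look at the partners. In `Cl[C:8]1=[CH:3]C[CH:4]=[CH:5]1` the chlorine stands on C8, and the ring carbon C3 is bonded to C8. In `[CH2:9]=[C:6](OC(C)=O)C(=O)OC` the carbon C6 carries the ester group and the acetoxy group, and C9 is the methylene end. So the methylene end joins the ring at C3, and C6 joins it at C4. In the product, C3 and C4 are linked in three ways: through the methylene carbon of the old ring, through C8 and C5, and through C9 and C6. The chlorine stays on C8, and C6 keeps both of its groups.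

At the saddle point the reacting atoms form a ring of six atoms, and the transition state is endo, with the carbonyl group of the methyl ester s-cis to the C9-C6 double bond. That saddle point and the minima on both sides were optimised at B3LYP-D3(BJ)/def2-SVP, in the gas phase. Every other level here is a single point on those geometries. Anyone planning a route around this step has two plain questions. How high is the barrier? And how far does that number differ from level to level, with the structures left as they are?

What follows is electronic energy at B3LYP-D3(BJ)/def2-SVP in the gas phase, with each barrier counted from the separated molecules, wherever nothing else is named.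

Take the differences before the values, beginning with a change of basis set: from B3LYP-D3(BJ)/def2-SVP to B3LYP-D3(BJ)/6-31G(d)//B3LYP-D3(BJ)/def2-SVP the barrier, counted from the separated molecules, moves by 0.1 kcal/mol: the two values count as about the same; both barriers are in electronic energy in the gas phase. With that same basis set, from B3LYP-D3(BJ)/def2-SVP to B3LYP/6-31G(d)//B3LYP-D3(BJ)/def2-SVP the barrier, counted from the separated molecules, rises by 10.9 kcal/mol; both barriers are in electronic energy in the gas phase. With another functional and another basis set, from B3LYP-D3(BJ)/def2-SVP to ωB97M-V/def2-TZVP//B3LYP-D3(BJ)/def2-SVP the barrier, counted from the separated molecules, rises by 8.3 kcal/mol; both barriers are in electronic energy in the gas phase.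

Now the barriers, in the same order of levels. The geometry's own level is the starting point, with a barrier of 8.9 kcal/mol at B3LYP-D3(BJ)/def2-SVP in the gas phase, in electronic energy, above the separated molecules. The change of basis set leaves a barrier of 8.8 kcal/mol at B3LYP-D3(BJ)/6-31G(d)//B3LYP-D3(BJ)/def2-SVP in the gas phase, in electronic energy, above the separated molecules. Next stands a barrier of 19.8 kcal/mol at B3LYP/6-31G(d)//B3LYP-D3(BJ)/def2-SVP in the gas phase, in electronic energy, above the separated molecules. The remaining level brings a barrier of 17.2 kcal/mol at ωB97M-V/def2-TZVP//B3LYP-D3(BJ)/def2-SVP in the gas phase, in electronic energy, above the separated molecules.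

What is the energy balance between the two sides, with `COC(=O)[C@@]1(OC(C)=O)C[C@@H]2C[C@H]1C=C2Cl` on the right? The geometry's own level gives a -31.3 kcal/mol reaction energy at B3LYP-D3(BJ)/def2-SVP in the gas phase, in electronic energy, between the separate, relaxed molecules of the two sides. The change of basis set brings a -31.9 kcal/mol reaction energy at B3LYP-D3(BJ)/6-31G(d)//B3LYP-D3(BJ)/def2-SVP in the gas phase, in electronic energy, between the separate, relaxed molecules of the two sides. Next stands a -21.1 kcal/mol reaction energy at B3LYP/6-31G(d)//B3LYP-D3(BJ)/def2-SVP in the gas phase, in electronic energy, between the separate, relaxed molecules of the two sides. The remaining level brings a -33.7 kcal/mol reaction energy at ωB97M-V/def2-TZVP//B3LYP-D3(BJ)/def2-SVP in the gas phase, in electronic energy, between the separate, relaxed molecules of the two sides.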